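`CO[c:6]1o[cH:7][cH:2][cH:1]1.O=C[C:9](Br)=[CH2:8]`

Notes to self on what "the barrier" means for this cycloaddition. Bonds that change: C6-C8 forms and C7-C9 forms. C6-C1, C2-C7 and C8-C9 each drop to a single bond, and C1-C2 rises to a double bond. The partners are `COc1ccco1` and `C=C(Br)C=O`, the product is `CO[C@]12C=C[C@H](O1)[C@@](Br)(C=O)C2`, and the labelled reaction is `CO[c:6]1o[cH:7][cH:2][cH:1]1.O=C[C:9](Br)=[CH2:8]>>CO[C@@:6]12O[C@@H:7]([CH:2]=[CH:1]1)[C@@:9](Br)(C=O)[CH2:8]2`. C6 carries the methoxy group; C9 carries the bromine and the aldehyde group, and C8 is the methylene end. At the transition state the reacting atoms form a ring of six atoms, endo, with the aldehyde carbonyl s-cis to the C8-C9 double bond.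

Questions to carry along: how high is the saddle point, in which kind of energy, and counted from where?

Convention for everything below: energies are given in electronic energy at ωB97M-V/def2-TZVP//B3LYP-D3(BJ)/def2-SVP in the gas phase, unless something else is named, and a barrier is counted from the separated molecules. With that fixed, the calculation gives a 16.0 kcal/mol barrier in electronic energy above the separated molecules at ωB97M-V/def2-TZVP//B3LYP-D3(BJ)/def2-SVP in the gas phase.

Now the ladder of energy kinds. Adding the zero-point term leads to a 16.9 kcal/mol barrier in electronic energy with zero-point energy above the separated molecules at ωB97M-V/def2-TZVP//B3LYP-D3(BJ)/def2-SVP in the gas phase. Next on the ladder is a 16.5 kcal/mol barrier in enthalpy above the separated molecules at ωB97M-V/def2-TZVP//B3LYP-D3(BJ)/def2-SVP in the gas phase. At the level of the geometry, going from electronic energy to enthalpy at B3LYP-D3(BJ)/def2-SVP in the gas phase moves the barrier, counted from the separated molecules, by 0.5 kcal/mol, which counts as about the same.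

How high does the next rung come out here? The harmonic treatment yields a 30.4 kcal/mol barrier in free energy (harmonic, 1 atm) above the separated molecules at ωB97M-V/def2-TZVP//B3LYP-D3(BJ)/def2-SVP in the gas phase. Reminder on terms: the free energy of activation is the free energy of the transition state minus that of the chosen starting point, at a stated temperature and standard state, and it is the quantity that enters the rate constant. For the size of this move, going from electronic energy to free energy (harmonic, 1 atm) at B3LYP-D3(BJ)/def2-SVP in the gas phase raises the barrier, counted from the separated molecules, by 14.4 kcal/mol. What does the handling of the low modes do? With it, the computed value is a 30.8 kcal/mol barrier in free energy (low modes after Grimme, 1 atm) above the separated molecules at ωB97M-V/def2-TZVP//B3LYP-D3(BJ)/def2-SVP in the gas phase. And the standard state? Changing it as well, I get a 28.9 kcal/mol barrier in free energy (low modes after Grimme, 1 M) above the separated molecules at ωB97M-V/def2-TZVP//B3LYP-D3(BJ)/def2-SVP in the gas phase.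

Second axis: the starting point of the count. What does the other zero give for the same saddle point? From there the climb is a 20.1 kcal/mol barrier in electronic energy above the complex of the two partners at ωB97M-V/def2-TZVP//B3LYP-D3(BJ)/def2-SVP in the gas phase. The same zero with the last kind of energy used above gives a 22.0 kcal/mol barrier in free energy (low modes after Grimme, 1 M) above the complex of the two partners at ωB97M-V/def2-TZVP//B3LYP-D3(BJ)/def2-SVP in the gas phase. How far apart do the two zeros lie at the level of the geometry? There, counted from the complex of the two partners the barrier in electronic energy at B3LYP-D3(BJ)/def2-SVP in the gas phase is 7.5 kcal/mol higher than counted from the separated molecules. Keep basis-set superposition in mind: with a double-zeta basis, partners that sit close use each other's basis functions, so the complex and the saddle point both come out a few kcal/mol too low relative to the separated molecules.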